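In `CC(=O)[N:8]1[CH:9]=[C:1](CC#N)[CH2:6]1>>CC(=O)/[N:8]=[CH:9]/[C:1](CC#N)=[CH2:6]` one bond has to break, N8-C6, and no new bond has to form between atoms that were apart. The rest is a shift of the double bonds: N8-C9 rises to a double bond, C1-C6 rises to a double bond, and C9-C1 drops to a single bond. The reactant holds a four-membered ring, with an acetyl group on its nitrogen and a cyanomethyl group on a ring carbon. Both groups come through the drawing untouched, and the product is an open chain with a methylene end.

The step drawn here, read from left to right, is a ring opening of N-acyl-2-azetines to N-acyl-1-azadienes.

Open points for these notes: how high is the saddle point between the ring and the open chain? Does that height stay put when the kind of energy changes? How far does it move with the level of theory, and with a continuum solvent?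

For everything below, what follows is electronic energy at ωB97M-V/def2-TZVP on geometries from B3LYP-D3(BJ)/def2-SVP in the gas phase, with each barrier counted from the reactant at its lowest located minimum, wherever nothing else is named. On that footing the step has a 38.4 kcal/mol barrier in electronic energy above the reactant at its lowest located minimum at ωB97M-V/def2-TZVP//B3LYP-D3(BJ)/def2-SVP in the gas phase.

Now the kinds of energy, one at a time. With the zero-point term in, the calculation has a 36.5 kcal/mol barrier in electronic energy with zero-point energy above the reactant at its lowest located minimum at ωB97M-V/def2-TZVP//B3LYP-D3(BJ)/def2-SVP in the gas phase.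

The enthalpy of activation is the enthalpy of the saddle point minus the enthalpy of the reactant, with the thermal terms of both included. For this step that comes to a 36.5 kcal/mol barrier in enthalpy above the reactant at its lowest located minimum at ωB97M-V/def2-TZVP//B3LYP-D3(BJ)/def2-SVP in the gas phase.

Free energy is next, and the climb comes out as a 36.6 kcal/mol barrier in free energy (harmonic, 1 atm) above the reactant at its lowest located minimum at ωB97M-V/def2-TZVP//B3LYP-D3(BJ)/def2-SVP in the gas phase. Giving the low modes their own treatment brings a 36.5 kcal/mol barrier in free energy (low modes after Grimme, 1 atm) above the reactant at its lowest located minimum at ωB97M-V/def2-TZVP//B3LYP-D3(BJ)/def2-SVP in the gas phase. The other standard state goes with a 36.6 kcal/mol barrier in free energy (harmonic, 1 M) above the reactant at its lowest located minimum at ωB97M-V/def2-TZVP//B3LYP-D3(BJ)/def2-SVP in the gas phase, and in the last variant the step carries a 36.5 kcal/mol barrier in free energy (low modes after Grimme, 1 M) above the reactant at its lowest located minimum at ωB97M-V/def2-TZVP//B3LYP-D3(BJ)/def2-SVP in the gas phase. The same comparison also exists on the level that made the geometries: the barrier, counted from the reactant at its lowest located minimum, falls by 1.9 kcal/mol when free energy (low modes after Grimme, 1 M) takes the place of electronic energy at B3LYP-D3(BJ)/def2-SVP in the gas phase.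

Next question: how far does the number move with the method?

Keeping the structures of the saddle point and of the minima on both sides as B3LYP-D3(BJ)/def2-SVP gave them, the barrier in electronic energy above the reactant at its lowest located minimum in the gas phase is 36.9 kcal/mol at B3LYP-D3(BJ)/def2-SVP, 40.6 kcal/mol at M06-2X/6-31G(d), 40.3 kcal/mol at M06-2X/def2-TZVP, 42.8 kcal/mol at ωB97X-D/def2-SVP and 38.4 kcal/mol at ωB97M-V/def2-TZVP.

Taken one by one, in electronic energy in the gas phase, the change from B3LYP-D3(BJ)/def2-SVP to M06-2X/6-31G(d)//B3LYP-D3(BJ)/def2-SVP raises the barrier, counted from the reactant at its lowest located minimum, by 3.7 kcal/mol. Likewise, in electronic energy in the gas phase, the change from B3LYP-D3(BJ)/def2-SVP to M06-2X/def2-TZVP//B3LYP-D3(BJ)/def2-SVP raises the barrier, counted from the reactant at its lowest located minimum, by 3.4 kcal/mol. And in electronic energy in the gas phase, the change from B3LYP-D3(BJ)/def2-SVP to ωB97X-D/def2-SVP//B3LYP-D3(BJ)/def2-SVP raises the barrier, counted from the reactant at its lowest located minimum, by 5.9 kcal/mol.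

Two continuum models for each of two solvents come in last.

Going from the gas phase to a conductor-like polarizable continuum model of acetonitrile at B3LYP-D3(BJ)/def2-SVP, in electronic energy, moves the barrier, counted from the reactant at its lowest located minimum, by 0.8 kcal/mol: the two values count as about the same, and going from the gas phase to the SMD (solvation model based on density) continuum model of acetonitrile at B3LYP-D3(BJ)/def2-SVP, in electronic energy, moves the barrier, counted from the reactant at its lowest located minimum, by 0.2 kcal/mol: the two values count as about the same.

For the other solvent, going from the gas phase to a conductor-like polarizable continuum model of toluene at B3LYP-D3(BJ)/def2-SVP, in electronic energy, moves the barrier, counted from the reactant at its lowest located minimum, by 0.4 kcal/mol: the two values count as about the same, and going from the gas phase to the SMD (solvation model based on density) continuum model of toluene at B3LYP-D3(BJ)/def2-SVP, in electronic energy, moves the barrier, counted from the reactant at its lowest located minimum, by 0.5 kcal/mol: the two values count as about the same.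

Where does the step lead? The path has a reaction energy of -9.9 kcal/mol in electronic energy between the minima at the two ends of the path at B3LYP-D3(BJ)/def2-SVP in the gas phase. It also has a reaction energy of -10.1 kcal/mol in electronic energy between the minima at the two ends of the path at ωB97M-V/def2-TZVP//B3LYP-D3(BJ)/def2-SVP in the gas phase.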